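`Cl[C:7]#[CH:8].C[B:2](C)[Cl:9]>>C[B:2](C)/[C:7](Cl)=[CH:8]\[Cl:9]`

`FC(F)(F)[C:7]#[CH:8].C[B:2](C)[Cl:9]>>C[B:2](C)/[C:7](C(F)(F)F)=[CH:8]\[Cl:9]`

As drawn, from left to right, either reaction is a haloboration of an alkyne, boron and the halogen adding to one side over four centres.

The single change between the two structures is the group on C7 of the alkyne: the chloro member carries a chlorine atom there, and the trifluoromethyl member a trifluoromethyl group. That chlorine atom is bonded directly to C7, whereas the trifluoromethyl group is attached through its own carbon, which bears three fluorine atoms. In each alkyne, C7 and C8 share a triple bond, and C8 carries one hydrogen, so the alkyne is terminal. The partner is the same molecule in both members, chlorodimethylborane, in which B2 bears two methyl groups and Cl9. In both reactions two bonds form, C7-B2 and C8-Cl9, and one breaks, B2-Cl9. C7-C8, drawn triple in the alkyne, is drawn double in the product. The varied group sits directly on C7, an atom that gains a bond to boron, and its own bond to C7 stays intact. Each product is a substituted alkene: C7 bears the dimethylboryl group and the varied group, while C8 bears Cl9 and its hydrogen. B2 and Cl9 are drawn on the same side of the double bond.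

One set of geometries, from B3LYP-D3(BJ)/def2-SVP, serves both kinds of energy, and the harmonic frequencies come from there too; for either member a barrier is the height above the separated molecules; which barrier is the lower is said only for gaps over 1.0 kcal/mol; the numbers compared are barriers at B3LYP-D3(BJ)/def2-SVP in the gas phase; the free energies are for 298.15 K, each molecule taken as an ideal gas at 1 atm; at the saddle point the two molecules move as one: of two molecules' translation and rotation only one molecule's is left, and the free energy counts that loss where the electronic energy does not.

In electronic energy one finds a barrier of 18.1 kcal/mol for the chloro member and of 15.9 kcal/mol for the trifluoromethyl member: the trifluoromethyl member has the lower one, by 2.2 kcal/mol.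

The chloro member comes to a barrier of 30.7 kcal/mol in free energy, the trifluoromethyl member to one of 29.0 kcal/mol: the trifluoromethyl member has the lower one, by 1.7 kcal/mol.

With the change of the kind of energy the chloro member's barrier moves by +12.6 kcal/mol and the trifluoromethyl member's by +13.1 kcal/mol: the gap (the trifluoromethyl member's barrier less the chloro member's) goes from -2.2 kcal/mol to -1.7 kcal/mol and so moves by 0.5 kcal/mol.

Across 35 counted pairs of 39 reactions in this class, the median size of a barrier's move is 12.2 kcal/mol, that of a gap's move 0.5 kcal/mol; 1.0 kcal/mol or less holds for eight of ten gaps; of the 30 pairs whose gap is called in electronic energy, the order is kept in free energy by 29, turned round by none and too close to call for 1; the count holds this pair too.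

Turning to a further pair of the class, the gap in free energy is usually found within 1.0 kcal/mol of the gap in electronic energy; a barrier by itself moves by 12.2 kcal/mol in the median, at least twice as far as a gap (0.5 kcal/mol); none of these numbers says how accurate the harmonic treatment is.

With 0.5 kcal/mol, the move of this pair's gap lies within the 1.0 kcal/mol that eight of ten keep; and the order stands: the lower barrier is the trifluoromethyl member's in electronic energy and in free energy.

How often such an estimate holds was counted on some computed cases of the class; for further cases it may hold less often.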